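`C[C:4](C)=[CH:3]C#N.O=[C:9]=[NH:6]`

I start with the bonds. C4-C9 forms. C3-N6 forms. Those are the two new bonds, and I read them straight off `C[C:4](C)=[CH:3]C#N.O=[C:9]=[NH:6]>>C[C:4]1(C)[C:9](=O)[NH:6][CH:3]1C#N`.

Now the partners. The alkene is `C[C:4](C)=[CH:3]C#N`. C4 carries two methyl groups. C3 carries one hydrogen and the cyano group. The other molecule is `O=[C:9]=[NH:6]`. N6 bears a hydrogen, C9 sits between N6 and the oxygen.

What happens to the old bonds? C4-C3 drops to a single bond. N6-C9 drops to a single bond. The oxygen keeps its double bond to C9. I check the product, `CC1(C)C(=O)NC1C#N`. It holds a ring of four atoms, with the carbonyl carbon next to the carbon bearing the methyl groups, and the nitrogen next to the carbon bearing the cyano group. Good, that is the connectivity I drew.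

At the saddle point the reacting atoms C4, C3, N6 and C9 form a ring of four atoms. I take that as the shape and move on.

How high is the barrier? And what does the number become when other levels are applied to the same optimised structures? I need a convention before any number: the level is B3LYP-D3(BJ)/def2-SVP in the gas phase and the energies are given in electronic energy, unless something else is named; a barrier is counted from the separated molecules.

For the geometry's own level, the calculation gives a barrier in electronic energy above the separated molecules at B3LYP-D3(BJ)/def2-SVP in the gas phase that comes to 45.2 kcal/mol.

Next level by name. A single point yields a barrier in electronic energy above the separated molecules at M06-2X/def2-TZVP//B3LYP-D3(BJ)/def2-SVP in the gas phase that comes to 53.4 kcal/mol. As for the difference, going from B3LYP-D3(BJ)/def2-SVP to M06-2X/def2-TZVP//B3LYP-D3(BJ)/def2-SVP, in electronic energy in the gas phase, raises the barrier, counted from the separated molecules, by 8.2 kcal/mol.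

One level remains. Here I find a barrier in electronic energy above the separated molecules at ωB97M-V/def2-TZVP//B3LYP-D3(BJ)/def2-SVP in the gas phase that comes to 51.1 kcal/mol. Against the starting value, going from B3LYP-D3(BJ)/def2-SVP to ωB97M-V/def2-TZVP//B3LYP-D3(BJ)/def2-SVP, in electronic energy in the gas phase, raises the barrier, counted from the separated molecules, by 5.9 kcal/mol.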